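`CO[C@H]1C[C@@H:3]2[C:9](=O)[O:6][C@H:1]1[CH:7]=[CH:2]2`

Look at what sits on the reacting atoms of this molecule. C9 is a carbonyl carbon, joined to O6 and to C3, so an ester group forms one bridge of the bicycle. C1 carries the ester oxygen O6 and stands next to the ring carbon with the methoxy group. C3 carries C9 and stands next to a methylene group. C7 and C2 share a double bond, with C7 joined to C1 and C2 joined to C3. The step as drawn runs `CO[C@H]1C[C@@H:3]2[C:9](=O)[O:6][C@H:1]1[CH:7]=[CH:2]2>>O=[C:9]=[O:6].CO[C@H]1C[CH:3]=[CH:2][CH:7]=[CH:1]1`.

As drawn, from left to right, this step is a retro-Diels-Alder loss of carbon dioxide from the bicyclic adduct of a 2-pyrone and an alkene.

What has to change? C3-C9 and C1-O6 break, and carbon dioxide leaves. O6-C9 rises to a double bond. C3-C2 rises to a double bond, C7-C1 rises to a double bond, and C2-C7 drops to a single bond. What stays behind is a six-membered ring with two conjugated double bonds and the methoxy group.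

What would you predict from the structures alone? A forecaster expected one stage from these structures, through a single transition state with no intermediate. The forecaster thought that C1-O6 should change before C3-C9 because the electron deficiency at C1 should spread over the allyl fragment. The forecaster argued that carbon dioxide and the conjugated diene should make the step exothermic. It expected a central transition state because C3-C9 should still need weakening. The forecaster thought that the carbon-carbon bond to C9 should push the barrier up, and it reasoned that allylic stabilization at C1 should temper it.

Now walk the path with me. The level is B3LYP-D3(BJ)/def2-SVP in the gas phase, the energies are given in electronic energy and a barrier is counted from the minimum at the reactant end of the path, unless something else is named. By bond order is meant the Wiberg bond order in the IAO basis. Look at C3-C9 and C1-O6: at 3% of the stretch of the path in which the bonds change, the electronic energy at B3LYP-D3(BJ)/def2-SVP in the gas phase is 9.5 kcal/mol above the minimum at the reactant end of the path, with C3-C9 at 1.53 Å (bond order 0.92), C1-O6 at 1.64 Å (0.81).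

How high is the climb? The calculation arrives at a barrier of 39.2 kcal/mol in electronic energy above the minimum at the reactant end of the path at ωB97M-V/def2-TZVP//B3LYP-D3(BJ)/def2-SVP in the gas phase. Next to it stands a barrier of 32.4 kcal/mol in electronic energy above the minimum at the reactant end of the path at B3LYP-D3(BJ)/def2-SVP in the gas phase. The blind forecast of 32.0 kcal/mol for the barrier in electronic energy above the minimum at the reactant end of the path at B3LYP-D3(BJ)/def2-SVP in the gas phase lies 0.4 kcal/mol under the calculated value and counts as a hit.

Where does the transition state lie? 51% of the stretch of the path in which the bonds change lies before the transition state. The blind forecast that the transition state would be central holds: judged by how far the bond changes have come at the transition state, 54% on average (under 40% early, over 60% late), the transition state is central; the per cent of the stretch says where it lies on the way, which is another measure.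

Do the two bonds change together or one after the other? The blind forecast that C1-O6 would change before C3-C9 along the path holds: along the path C1-O6 changes before C3-C9. Follow each bond on its own: C1-O6 reaches half of its change at 38% of the stretch of the path in which the bonds change, and C3-C9 reaches half of its change at 59% of that stretch. On the shape of the path, the blind forecast that the path would run in one stage holds: along the path the bonds change in one stage.

Return to C3-C9 and C1-O6 once more: at 50% of the stretch of the path in which the bonds change, the electronic energy at B3LYP-D3(BJ)/def2-SVP in the gas phase is 32.3 kcal/mol above the minimum at the reactant end of the path, with C3-C9 at 1.76 Å (bond order 0.62), C1-O6 at 2.18 Å (0.28). At 50% of that stretch the path is not yet at its end: the energy there lies 39.2 kcal/mol above the minimum at the product end of the path. For the whole step, the calculation gives a -6.9 kcal/mol reaction energy in electronic energy between the minima at the two ends of the path at B3LYP-D3(BJ)/def2-SVP in the gas phase.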